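`COC(=O)c1ccc(-c2cc[n:1][c:9]([N:4]=[N+:7]=[N-:6])c2)cc1`

How high is the barrier when the azide in this molecule closes onto its ring nitrogen, and what should I allow for on a next step of the same kind?

Take the bonds N1-N6, C9-N4 and N7-N6 as they stand in the drawn reaction: `COC(=O)c1ccc(-c2cc[n:1][c:9]([N:4]=[N+:7]=[N-:6])c2)cc1>>COC(=O)c1ccc(-c2cc[n:1]3[c:9](c2)[n:4][n:7][n:6]3)cc1`. The step drawn here, read from left to right, is an azide-tetrazole ring closure.

One bond has to be made: N1-N6 forms, between the pyridine nitrogen and the end atom of the azide chain. No bond has to be broken. C9-N4 gains double-bond character. N7-N6 joins the same two atoms on both sides of the arrow, as part of a chain on the left and as part of a ring on the right.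

Now the reactant, atom by atom. It is a pyridine, and its six-membered ring has one nitrogen, N1, with C9 as a carbon right beside it. C9 carries the azide group, a chain of three nitrogens: N4 is bonded to C9, N7 is the middle atom with the formal positive charge, and N6 is the end atom with the formal negative charge. On the ring carbon opposite N1 sits a benzene ring, with two ring carbons on one side of N1 leading to it, and C9 and one further carbon on the other. That benzene ring bears a methyl ester group at its own opposite position. In the reactant, N1 has two ring neighbours, both carbons, and N6 has N7 as its single neighbour.

What is new in the product is a five-membered ring of N1, C9, N4, N7 and N6, which shares N1 and C9 with the pyridine ring. N1 now bears three ring bonds, and N6 stands between N7 and N1.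

On geometries from B3LYP-D3(BJ)/def2-SVP throughout: electronic energies in the gas phase, with barriers from the reactant at its lowest located minimum. 20.7 kcal/mol at B3LYP-D3(BJ)/def2-SVP, 20.2 kcal/mol at ωB97M-V/def2-TZVP: this step's barrier moves by -0.5 kcal/mol between the two. The 355 steps of its class computed alike show -0.4 kcal/mol in the median for that change, eight of ten between -1.0 kcal/mol and +0.8 kcal/mol: this step lies inside that span. Between B3LYP-D3(BJ)/def2-SVP and ωB97M-V/def2-TZVP the class's median move is small, -0.4 kcal/mol: on a next step of this class computed alike it is the allowance that counts: 1.2 kcal/mol around the barrier at B3LYP-D3(BJ)/def2-SVP with the median added, as in eight of ten or more of these steps. This step's own sum, 20.3 kcal/mol, misses its barrier at ωB97M-V/def2-TZVP by 0.1 kcal/mol: within the allowance.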